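Bonds to make in `CC[C:9]#[N+:6][CH2-:5].C=[C:7]=[CH2:3]>>C=[C:7]1[CH2:5][N:6]=[C:9](CC)[CH2:3]1`: C9-C3 and C5-C7, two new carbon-carbon bonds, with none to break outright. The step drawn here, read from left to right, is a 1,3-dipolar cycloaddition of a nitrile ylide to an alkene. The ylide `[CH2-:5][N+:6]#[C:9]CC` carries an ethyl group on C9, and C9 is triple-bonded to N6. N6 bears the formal positive charge and is joined to C5, a methylene carbon with the formal negative charge. The other molecule, allene `C=[C:7]=[CH2:3]`, is three carbons joined by two double bonds: C7 in the centre, C3 as one methylene end and an unlabelled methylene as the other. C9 bonds to C3 and C5 bonds to C7. The C3-C7 double bond drops to a single bond. New in the product `C=[C:7]1[CH2:5][N:6]=[C:9](CC)[CH2:3]1` is a five-membered ring without formal charges: C3 and C5 are ring methylenes, C7 bears an exocyclic methylene, and C9 bears the ethyl group and a double bond to N6. In the steps of this class two molecules meet at the saddle point; either barrier is a height above the separated molecules; energies, harmonic frequencies and geometries are from B3LYP-D3(BJ)/def2-SVP, each gas ideal, 1 atm, 298.15 K. From electronic to Gibbs free energy a barrier adds three changes: zero-point energy, thermal enthalpy, and entropy times minus the temperature. A correction of +11.9 kcal/mol leads from this step's barrier of 6.3 kcal/mol in electronic energy to 18.2 kcal/mol in free energy. +11.1 kcal/mol is the entropy term by itself: where two molecules moved and turned freely, one unit does so at the saddle point, and the rest has become vibration. Four in five of 250 counted steps of the class show a correction from +12.6 kcal/mol to +13.9 kcal/mol, median +13.2 kcal/mol; this step's correction lies under that range. Once 13.2 kcal/mol was added, the electronic barrier came within the margin, 0.7 kcal/mol, of the barrier in free energy in at least four of five counted steps; estimate a further step likewise. The rule's answer for this step is 19.5 kcal/mol, the calculated barrier 18.2 kcal/mol; they part by 1.3 kcal/mol: outside the margin.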